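How far does the barrier of this step differ from one level of theory to another?

Start with the bonds, reading them off the reaction as drawn, `c1ccc(O[C:7]2=[CH:5][CH2:2][S:6][CH:3]=[CH:4]2)cc1>>c1ccc(O/[C:7](=[CH:4]/[CH:3]=[S:6])[CH:5]=[CH2:2])cc1`. One bond breaks, S6-C2, and no bond forms between atoms that were apart. The rest of the change lies in the drawn bond orders along the chain. S6-C3 rises to a double bond, and so do C2-C5 and C7-C4. C5-C7 drops to a single bond, and C4-C3 drops to a single bond. The ring as drawn has six atoms, S6, C2, C5, C7, C4 and C3, and the phenoxy group stands on C7.

As drawn, from left to right, this step is a six-electron ring opening of a 2H-thiopyran, in which the bond from sulfur to the saturated ring carbon breaks, to an open-chain thiocarbonyl compound with a cis middle double bond.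

Now to the structures behind the energies. The saddle point and the minima on both sides were optimised at B3LYP-D3(BJ)/def2-SVP in the gas phase, and that is the geometry's own level. B3LYP-D3(BJ)/6-31G(d) and M06-2X/6-31G(d) come in as single points on those structures. Two questions stand open. What does going from the geometry's own level to each of the two others do to the barrier? And what height does the barrier have at each of the three?

Keep one thing in mind for what comes: unless something else is named, an energy here is an electronic energy at B3LYP-D3(BJ)/def2-SVP in the gas phase, and a barrier is counted from the reactant at its lowest located minimum.

Beginning with the level whose name differs from the geometry's own in the basis set alone, the calculation says that in electronic energy in the gas phase, the change from B3LYP-D3(BJ)/def2-SVP to B3LYP-D3(BJ)/6-31G(d)//B3LYP-D3(BJ)/def2-SVP moves the barrier, counted from the reactant at its lowest located minimum, by 0.9 kcal/mol, which counts as about the same. Turning to the level whose name differs in both functional and basis set, on those same structures, in electronic energy in the gas phase, the change from B3LYP-D3(BJ)/def2-SVP to M06-2X/6-31G(d)//B3LYP-D3(BJ)/def2-SVP raises the barrier, counted from the reactant at its lowest located minimum, by 5.8 kcal/mol.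

What, then, are the heights themselves, taken in the same order, starting from the geometry's own level? As computed, on the geometries optimised at B3LYP-D3(BJ)/def2-SVP, the saddle point's and those of the minima on both sides, the barrier in electronic energy above the reactant at its lowest located minimum in the gas phase comes to 20.5 kcal/mol at B3LYP-D3(BJ)/def2-SVP, 19.6 kcal/mol at B3LYP-D3(BJ)/6-31G(d) and 26.3 kcal/mol at M06-2X/6-31G(d).

One more question concerns the two ends of the path, the closed ring and the open chain: what energy separates them at each of these levels? The calculation arrives at a 10.7 kcal/mol reaction energy at B3LYP-D3(BJ)/def2-SVP in the gas phase, in electronic energy, between the reactant and the product, each at its lowest located minimum. Next comes a 9.2 kcal/mol reaction energy at B3LYP-D3(BJ)/6-31G(d)//B3LYP-D3(BJ)/def2-SVP in the gas phase, in electronic energy, between the reactant and the product, each at its lowest located minimum. The third entry is a 14.1 kcal/mol reaction energy at M06-2X/6-31G(d)//B3LYP-D3(BJ)/def2-SVP in the gas phase, in electronic energy, between the reactant and the product, each at its lowest located minimum.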